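Start with what sits on and next to the reacting atoms, and read it off this reaction: `Fc1c(F)c(F)c([C:8]2=[CH:4][C@@H:10]3[CH:9]=[CH:6][C@H:7]2[CH2:5][CH2:1]3)c(F)c1F>>Fc1c(F)c(F)c(-[c:8]2[cH:4][cH:10][cH:9][cH:6][cH:7]2)c(F)c1F.[CH2:5]=[CH2:1]`. As drawn, from left to right, this step is a retro-Diels-Alder loss of an alkene from a bicyclooctadiene to an arene. What do you see in the reactant? You see a bicyclic skeleton with two bridgehead carbons, C10 and C7, each bearing one hydrogen. Three bridges join them. One bridge is the saturated pair C1 and C5, two methylene carbons linked by a single bond, with C1 on C10 and C5 on C7. Another is C6-C9, drawn as a double bond, with C9 on C10 and C6 on C7, and each of these two carbons bears one hydrogen. The third is C4-C8, also drawn double, with C4 on C10 and C8 on C7. C4 bears one hydrogen. C8 bears the one substituent of the skeleton, a pentafluorophenyl group: a benzene ring with fluorine on all five of its free positions. That group stands directly next to the bridgehead C7, while the neighbour C4 of the other bridgehead carries hydrogen.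

Which bonds must change? Two bonds break, C10-C1 and C7-C5, the two links that tie the methylene pair to the bridgeheads. C5-C1 rises to a double bond, and that pair becomes ethylene, each carbon with its two hydrogens. What remains? A six-membered ring of C8, C4, C10, C9, C6 and C7, now an arene. In it, C10-C4, C10-C9, C8-C7 and C7-C6 gain double-bond character, and C4-C8 and C6-C9, the two double bonds of the reactant, become bonds of the arene ring. C10 and C7 each keep their hydrogen, and C8 bears the pentafluorophenyl group, so the product is two arene rings joined by one single bond.

B3LYP-D3(BJ)/def2-SVP for energies, geometries and harmonic frequencies alike, an ideal gas at 298.15 K and 1 atm; in this class one molecule passes through the saddle point, and barriers count from the reactant at its lowest located minimum. From electronic to Gibbs free energy a barrier adds three changes: zero-point energy, thermal enthalpy, and entropy times minus the temperature. This reaction's barrier: 29.7 kcal/mol in electronic energy, 26.3 kcal/mol in free energy; the correction is -3.4 kcal/mol. By itself the entropy term is -0.9 kcal/mol: on one molecule's way to the saddle point, translation and nearly all rotation stay as they were. Over 113 counted reactions of the class: a median of -3.0 kcal/mol, -3.4 kcal/mol to -2.7 kcal/mol for four in five; here it lies at the lower end of that range. What to try on a further reaction of the class: take off 3.0 kcal/mol, allow a margin of 0.4 kcal/mol; at least four cases in five stayed inside that. Here: 29.7 kcal/mol less 3.0 kcal/mol leaves 26.7 kcal/mol, against 26.3 kcal/mol computed: 0.4 kcal/mol apart, inside the margin.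

How often such an estimate holds was counted on some computed cases of the class; for further cases it may hold less often.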